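`CC[C:2](=[O:1])[C@:8]([CH3:5])([O-:6])[O:3]C`

One bond has to be made and one has to be broken here: C5-C2 forms and C8-C5 breaks. The reaction as drawn is `CC[C:2](=[O:1])[C@:8]([CH3:5])([O-:6])[O:3]C>>CC[C@@:2]([O-:1])([C:8](=[O:6])[O:3]C)[CH3:5]`. The step drawn here, read from left to right, is a 1,2-shift of a carbon group in the alkoxide adduct of an aliphatic 1,2-diketone, the migration step of the benzilic ester rearrangement.

On the left, C8 carries four groups: the methyl carbon C5, the oxide oxygen O6, the methoxy oxygen O3 and the carbonyl carbon C2, which holds O1 and an ethyl group. On the right, C5 is bonded to C2, which also holds the oxide oxygen O1, the ethyl group and C8, while C8 has become the carbon of an ester group, with O6 as its carbonyl oxygen and O3 as its methoxy oxygen. The formal negative charge stands on O6 on the left and on O1 on the right. The drawing also asks for two changes of bond order: O6-C8 rises to a double bond, and C2-O1 drops to a single bond. Each side has one stereocentre, C8 on the left and C2 on the right. The methyl carbon C5 moves from one of these centres to the other.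

Unless something else is named, an energy here is an electronic energy at B3LYP-D3(BJ)/ma-def2-SVP (with p functions on hydrogen) in a conductor-like polarizable continuum model of water and a barrier is counted from the minimum at the reactant end of the path; the geometries were optimised in that medium too. By bond order is meant the Wiberg bond order in the IAO basis. The atom to follow is C5, and its two contacts are those to C2 and to C8. In the calculation, 1% of the way along the stretch of the path in which the bonds change, the electronic energy at B3LYP-D3(BJ)/ma-def2-SVP (with p functions on hydrogen) in a conductor-like polarizable continuum model of water lies 6.2 kcal/mol above the minimum at the reactant end of the path; C5-C2 measures 2.31 Å (bond order 0.04), C8-C5 measures 1.59 Å (0.90).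

Where does the transition state lie on this stretch? The transition state lies at 44% of the stretch of the path in which the bonds change. How high does it stand? The climb comes out as a 21.5 kcal/mol barrier above the minimum at the reactant end of the path, in electronic energy at B3LYP-D3(BJ)/ma-def2-SVP (with p functions on hydrogen) in a conductor-like polarizable continuum model of water. Beside it stands a 23.4 kcal/mol barrier above the minimum at the reactant end of the path, in electronic energy at ωB97M-V/def2-TZVP//B3LYP-D3(BJ)/ma-def2-SVP (with p functions on hydrogen) in a conductor-like polarizable continuum model of water. How far have the two changing bonds come at that point? Early or late is judged here by the bond orders: on average the two forming and breaking bonds have come 47% of their way at the transition state (early under 40%, late over 60%), which makes it central; the place on the way, in per cent of the stretch, is a second measure. The path has a single stage.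

Once more the atoms to read are C5, C2 and C8. In the computed path, 97% of the way along the stretch of the path in which the bonds change, the electronic energy at B3LYP-D3(BJ)/ma-def2-SVP (with p functions on hydrogen) in a conductor-like polarizable continuum model of water lies 3.8 kcal/mol above the minimum at the reactant end of the path; C5-C2 measures 1.64 Å (bond order 0.87), C8-C5 measures 2.29 Å (0.05). The path goes on beyond the point at 97% of that stretch: the energy there is still 10.0 kcal/mol above the minimum at the product end of the path. The step comes out with a -6.2 kcal/mol reaction energy between the minima at the two ends of the path, in electronic energy at B3LYP-D3(BJ)/ma-def2-SVP (with p functions on hydrogen) in a conductor-like polarizable continuum model of water.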